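The bonds to be made in `C/[N+:3]([CH2-:8])=[CH:5]/C#N.Cl[C:1]#[CH:6]>>C[N:3]1[CH2:8][CH:6]=[C:1](Cl)[C@H:5]1C#N` are two, C5-C1 and C8-C6, and none has to be broken outright. One partner, `C/[N+:3]([CH2-:8])=[CH:5]/C#N`, is an azomethine ylide. N3 carries a methyl group and the formal positive charge, C8 is a methylene end with the formal negative charge, and C5 bears one hydrogen and the cyano group. C8 and C5 both stand on N3, so the ylide offers a chain of three atoms with a carbon at each end. The other partner, `Cl[C:1]#[CH:6]`, is chloroacetylene: C1 bears the chlorine, C6 bears a hydrogen, and the two are joined by a triple bond. Each end of the chain meets one end of the triple bond. C5 bonds to C1, the carbon with the chlorine, and C8 bonds to C6, the carbon with the hydrogen, so a ring closes through N3, C8, C6, C1 and C5. The product `C[N:3]1[CH2:8][CH:6]=[C:1](Cl)[C@H:5]1C#N` has that ring, five-membered, and C1-C6 drops to a double bond in it. N3 is neutral there, with three single bonds: to the methyl group, to C8 and to C5. C5 is a stereocentre as drawn, carrying its hydrogen, the cyano group, N3 and C1, so the cyano group and the chlorine stand on neighbouring ring atoms. Both new bonds belong to the same step.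

No structure was relaxed in a solvent: each number there rests on single points at the gas-phase geometries and is set against the gas phase; energies are electronic, at B3LYP-D3(BJ)/def2-SVP, the barrier counted from the complex of the two partners; 0.5 kcal/mol or less counts as about the same. The calculation gives this step a barrier of 6.1 kcal/mol in the gas phase. The methyl group on N3 and the chlorine on C1 stay where they are drawn throughout the step. In acetonitrile the conductor-like model raises the barrier by 0.9 kcal/mol and SMD raises it by 0.5 kcal/mol: the second counts as about the same as in the gas phase. The cyano group keeps its place on C5. In toluene the conductor-like model raises the barrier by 0.5 kcal/mol and SMD raises it by 0.1 kcal/mol: both count as about the same as in the gas phase. C6 keeps its hydrogen, and C8 keeps both of its hydrogens. Acetonitrile and toluene leave the barrier about where the other does, 0.4 kcal/mol apart, both in the conductor-like model. Charges are IAO charges. The labelled atoms are N3, C8 and C5 of the ylide and C1 and C6 of chloroacetylene, and at them C5-C1 and C8-C6 form while C1-C6 drops to a double bond. The labelled atoms bear 0.11 e less charge, whatever its sign, at the transition state than at the reactant end of the path. Of every 100 steps computed alike whose labelled atoms bear over 0.10 e less charge, signs aside, at the transition state, acetonitrile in the conductor-like model lowers the barrier in 31, leaves it about the same in 36 and raises it in 33: this step is one of the 33 with the higher barrier; in SMD acetonitrile leaves this step's barrier about the same.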